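I start with what is drawn. The trifluoromethyl member is `C/[N+:8]([CH2-:9])=[CH:6]\[C:10](C)=[O:4].FC(F)(F)[C:1]#[CH:3]>>C[N:8]1[CH2:9][C:1](C(F)(F)F)=[CH:3][C@@H:6]1[C:10](C)=[O:4]`. In the other member, the ethoxy one, the alkyne `[CH:3]#[C:1]C(F)(F)F` gives way to the alkyne `[CH:3]#[C:1]OCC`. The ylide `[CH2-:9]/[N+:8](C)=[CH:6]/[C:10](C)=[O:4]` stays the same in both. I read its atoms in turn. C9 is a bare methylene end. N8 carries a methyl group. C6 carries the acetyl group. Now the alkyne. C3 bears a hydrogen and nothing else. C1 bears the group that varies. Two bonds form, C6-C3 and C9-C1. The product is a five-membered ring with one nitrogen in it. So the one change sits directly on an atom that gains a bond. I commit to that reading and move on.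

What should that change do? The forecaster reasoned that C9 would act as a strongly nucleophilic carbon. The forecaster expected the trifluoromethyl group to pull the empty orbital of the alkyne down and to make both alkyne carbons electrophilic. The forecaster thought that such a triple bond would offer a small gap between the filled orbital of the dipole and the empty orbital of the alkyne. The forecaster reasoned that the ethoxy oxygen would push electron density into the triple bond, but mistook C1 for the electron-rich carbon, which in an alkynyl ether is the far one, C3. On that mistaken premise, the forecaster judged that forming C9-C1 would be a poor pairing. The forecaster concluded that the trifluoromethyl member would have the lower barrier, by a clear gap.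

Unless something else is named, an energy here is an electronic energy at ωB97M-V/def2-TZVP on geometries from B3LYP-D3(BJ)/def2-SVP in the gas phase and a barrier is counted from the separated molecules. The blind forecast that the trifluoromethyl member would have the lower barrier holds: the barrier in electronic energy above the separated molecules at ωB97M-V/def2-TZVP//B3LYP-D3(BJ)/def2-SVP in the gas phase for the trifluoromethyl member, -1.6 kcal/mol, is lower than that for the ethoxy member, 4.3 kcal/mol. On the size of the effect, the blind forecast of 4.0 kcal/mol for the gap by which the trifluoromethyl member would lie below the other, both barriers taken in electronic energy above the separated molecules at ωB97M-V/def2-TZVP//B3LYP-D3(BJ)/def2-SVP in the gas phase, came out 1.9 kcal/mol too small, which counts as a hit. I set the two members side by side: the barrier in electronic energy above the separated molecules at ωB97M-V/def2-TZVP//B3LYP-D3(BJ)/def2-SVP in the gas phase of the ethoxy member lies 5.9 kcal/mol above that of the trifluoromethyl member. I look at a second pair of barriers now. The barrier in electronic energy above the separated molecules at B3LYP-D3(BJ)/def2-SVP in the gas phase for the ethoxy member, 1.6 kcal/mol, is higher than that for the trifluoromethyl member, -4.4 kcal/mol.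

Now the transition states, one member at a time. The bond orders are of Wiberg's kind, in the IAO basis and the charges are IAO charges, at B3LYP-D3(BJ)/def2-SVP. I begin with their place on the path: the transition state is early in both members. Next I take C9-C1, the bond at the changed carbon, and then C6-C3. At the transition state of the trifluoromethyl member, C9-C1 and C6-C3 are about equally far along. How evenly do the two forming bonds change? The synchronicity at the transition state of the trifluoromethyl member, 0.96, is larger than that at the transition state of the ethoxy member, 0.81. I check the shared quantities too. The two members are about the same in the mean share of their change in bond order that the two forming bonds have made, the charge on C6 and the charge on C9, all at the transition state.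

Where does the step end? The reaction energy in electronic energy between the separate, relaxed molecules of the two sides at ωB97M-V/def2-TZVP//B3LYP-D3(BJ)/def2-SVP in the gas phase for the trifluoromethyl member, -82.7 kcal/mol, is higher than that for the ethoxy member, -86.1 kcal/mol.

That leaves the two alkyne carbons. C1 carries the varied group. I read its charge now. The charge on C1 at the transition state of the ethoxy member, 0.12 e, is more positive than that at the transition state of the trifluoromethyl member, -0.14 e. C3 is the other alkyne carbon, the one with the hydrogen. I read that one as well. The charge on C3 at the transition state of the ethoxy member, -0.36 e, is more negative than that at the transition state of the trifluoromethyl member, -0.18 e. Does the charge on C3 at the transition state go along with the barrier?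

In this pair the lower barrier in electronic energy above the separated molecules at ωB97M-V/def2-TZVP//B3LYP-D3(BJ)/def2-SVP in the gas phase goes with the less negative charge on C3 at the transition state.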